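A: Start with the drawing: `C(N(Cc1ccccc1)Cc1ccccc1)(N(c1c(C)cc(C)c([c:7]1)C)C[CH:2]=[CH2:6])=O>>c1c(CN(Cc2ccccc2)C(N2c3c(C)cc(c([c:7]3[CH2:6][CH:2]C2)C)C)=O)cccc1`. C7 is the radical carbon of the aryl ring. One of its neighbours carries the nitrogen and the other carries a methyl group. That nitrogen holds an allyl group, whose double bond joins C2 and C6, and a urea carbonyl with two benzyl groups on its far nitrogen.

B: Which bonds change?

A: C6-C7 forms and C6-C2 drops to a single bond. In the product, C2 carries the radical. As drawn, the step is a six-membered ring closure by an aryl radical onto an allyl group.

B: What should one expect from the structures?

A: The forecaster reasoned that an aryl radical should be very reactive. It thought the new sigma bond should far outweigh the pi bond lost, so the transition state should be early. The forecaster expected a cost for bending the tether toward the radical centre. The urea group and the ortho methyl group should hold the allyl group close to that centre. Freezing rotations about the nitrogen-allyl bonds should add to the free energy. The forecaster expected a long forming bond, and it judged the barrier from those costs.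

B: And the optimised transition state?

A: It has C6-C7 at 2.32 Å at the transition state and C6-C2 at 1.35 Å at the saddle.

B: And on either side of it?

A: There the computation returns C6-C2 of length 1.32 Å at the reactant end of the path, and then C6-C7 at 1.51 Å at the product end with C6-C2 at 1.49 Å at the product end. The blind forecast of 2.31 Å for C6-C7 at the saddle point was 0.01 Å too short.

B: Now the energy. How high is the barrier?

A: For this step, gas-phase free energy (low modes after Grimme, at 298 K and 1 atm) is meant, counted from the starting minimum. A neural network potential named OrbMol v2 provided both energies and geometries. The calculation shows a 4.5 kcal/mol barrier. The blind guess of 8.0 kcal/mol for the barrier lay 3.5 kcal/mol too high. One starting conformer lies behind the barrier.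

B: Where does the step finish?

A: It finishes with a reaction energy of -36.7 kcal/mol from start to end of the path. The potential imitates ωB97M-V in def2-TZVPD.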